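`Fc1ccc([N:8]=[N+:3]=[N-:9])cc1.C[C:7]#[CH:5]>>C[c:7]1[n:9][n:3][n:8](-c2ccc(F)cc2)[cH:5]1`

`Fc1ccc([N:8]=[N+:3]=[N-:9])cc1.CCO[C:7]#[CH:5]>>CCO[c:7]1[n:9][n:3][n:8](-c2ccc(F)cc2)[cH:5]1`

Taken from left to right as drawn, each of the two reactions is a 1,3-dipolar cycloaddition of an azide to an alkyne.

The methyl member and the ethoxy member start from one and the same azide: a fluorophenyl ring with a three-nitrogen chain attached through N8, with N3 in the middle and N9 at the free end. Beside it on the left-hand side stands an alkyne, with C5 at one end carrying a hydrogen and C7 at the other end carrying the group. The right-hand side of each reaction is a single molecule, a triazole, built on a five-membered ring of three nitrogens and two carbons.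

Two bonds are new there, the same two in both members: N8-C5 forms and N9-C7 forms. These join the ends of the azide chain to the two alkyne carbons, so the ring closes. Every pair of atoms bonded on the left-hand side is still bonded on the right-hand side. What is gone is the triple bond between C5 and C7, which are now linked by a ring bond.

The one change from member to member is the group on C7: methyl in the methyl member, ethoxy in the ethoxy member, where oxygen is the atom attached to C7 and the ethyl part lies beyond it. On both sides the group sits directly on an atom whose bonds change: on the alkyne carbon on the left, and on the ring carbon bonded to N9 and C5 on the right.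

The four numbers rest on the structures optimised at B3LYP-D3(BJ)/def2-SVP; the four reaction energies are electronic energies, computed for the gas phase; which member has the lower, that is the more negative, reaction energy is said only for differences above 1.0 kcal/mol; one definition serves both members: right-hand side less left-hand side, taken between the separate, relaxed molecules of the two sides.

At B3LYP-D3(BJ)/def2-SVP the reaction energy of the methyl member is -70.3 kcal/mol and that of the ethoxy member -78.7 kcal/mol: a difference of 8.4 kcal/mol, and the ethoxy member lies lower.

At B3LYP-D3(BJ)/def2-TZVP the methyl member shows a reaction energy of -63.3 kcal/mol, the ethoxy member one of -71.1 kcal/mol; the ethoxy member's reaction energy is the lower of the two, by 7.8 kcal/mol.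

On paper, the ethoxy member's reaction forwards and the methyl member's backwards add up to an exchange, whose energy is the ethoxy member's reaction energy less the methyl member's.

Putting B3LYP-D3(BJ)/def2-TZVP in place of B3LYP-D3(BJ)/def2-SVP shifts the methyl member's reaction energy by +7.0 kcal/mol and the ethoxy member's by +7.6 kcal/mol; the difference was -8.4 kcal/mol and becomes -7.8 kcal/mol: a change of 0.6 kcal/mol.

In this class, where 697 pairs of 504 reactions are counted, signs aside, the median is 8.3 kcal/mol for a reaction energy's shift and 0.5 kcal/mol for a difference's change, and 0.9 kcal/mol bounds the change in eight pairs out of ten; of 438 pairs with a lower member at B3LYP-D3(BJ)/def2-SVP, that member is still the lower at B3LYP-D3(BJ)/def2-TZVP in 390, the other one in none, and the call is too close in 48; the pairs counted for the class include this pair.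

For a pair of the class that was not counted, estimate the difference at B3LYP-D3(BJ)/def2-TZVP by the one at B3LYP-D3(BJ)/def2-SVP; eight times out of ten the two lie within 0.9 kcal/mol; of the 438 ranked pairs the ranking survives in 390; single reaction energies are shifted at least twice as much, 8.3 kcal/mol against 0.5 kcal/mol in the median; the accuracy of either level is not what these counts test.

Held against that rule, this pair's difference changes by 0.6 kcal/mol, within the rule's 0.9 kcal/mol; at B3LYP-D3(BJ)/def2-SVP as at B3LYP-D3(BJ)/def2-TZVP, the lower reaction energy belongs to the ethoxy member.

How often such an estimate holds was counted on some computed cases of the class; for further cases it may hold less often.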